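Question: how high is the barrier, and how do the bonds change along the path of `COc1cc[n:6]cc1.C/C=C/[CH2:8][Cl:7]>>C/C=C/[CH2:8][n+:6]1ccc(OC)cc1.[Cl-:7]`?

Answer: in the structures as drawn, N6 is the nitrogen of a six-membered ring, and a methoxy group sits on the ring carbon opposite it. C8 is a methylene carbon that bears Cl7 and stands next to a carbon-carbon double bond, whose other end carries a methyl group. The right-hand side shows a positive charge on N6 and a free chloride ion. N6-C8 forms and C8-Cl7 breaks. The step drawn here, read from left to right, is a Menshutkin-type alkylation of an azine at nitrogen by an alkyl halide.

The forecaster expected the methoxy group to make N6 a stronger nucleophile and to lower the barrier. It reasoned that the double bond next to C8 would lower it again by stabilising the partly bonded carbon at the transition state. It expected the polar medium to stabilise the developing charges. The forecaster reasoned that a good leaving group facing a neutral amine would detach somewhat ahead of full bonding to nitrogen. It expected C8-Cl7 to change before N6-C8. The forecaster expected a central transition state because the products would be an ion pair in a polar medium. It expected a path in one stage through a single saddle with no intermediate.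

Now the path itself. What follows is electronic energy at B3LYP-D3(BJ)/ma-def2-SVP (with p functions on hydrogen) in a conductor-like polarizable continuum model of acetonitrile wherever nothing else is named, with each barrier counted from the complex of the two partners; the geometries were optimised in that medium too. Bond orders are Wiberg bond orders in the IAO basis and charges are IAO charges.

Begin with the distances from C8 to N6 and to Cl7: 1% into the stretch of the path in which the bonds change, the electronic energy at B3LYP-D3(BJ)/ma-def2-SVP (with p functions on hydrogen) in a conductor-like polarizable continuum model of acetonitrile stands at 2.8 kcal/mol above the complex of the two partners; N6-C8 is 2.76 Å long (bond order 0.03), C8-Cl7 is 1.94 Å long (0.83).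

Where does the transition state lie? The transition state lies at 36% of the stretch of the path in which the bonds change.

How high does it stand? One value for the climb is a barrier in electronic energy above the complex of the two partners at ωB97M-V/def2-TZVP//B3LYP-D3(BJ)/ma-def2-SVP (with p functions on hydrogen) in a conductor-like polarizable continuum model of acetonitrile that comes to 17.0 kcal/mol. Beside it stands a barrier in electronic energy above the complex of the two partners at B3LYP-D3(BJ)/ma-def2-SVP (with p functions on hydrogen) in a conductor-like polarizable continuum model of acetonitrile that comes to 8.3 kcal/mol. The blind forecast of 21.0 kcal/mol for the barrier in electronic energy above the complex of the two partners at B3LYP-D3(BJ)/ma-def2-SVP (with p functions on hydrogen) in a conductor-like polarizable continuum model of acetonitrile was 12.7 kcal/mol too high.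

On its place along the path, the blind forecast that the transition state would be central does not hold: judged by how far the bond changes have come at the transition state, 37% on average (under 40% early, over 60% late), the transition state is early; the per cent of the stretch says where it lies on the way, which is another measure.

Do the two bonds change together or one after the other? The blind forecast that C8-Cl7 would change before N6-C8 along the path holds: along the path N6-C8 lags behind C8-Cl7. In numbers, C8-Cl7 reaches half of its change at 33% of the stretch of the path in which the bonds change, and N6-C8 reaches half of its change at 64% of that stretch.

For the form of the path, the blind forecast that the path would run in one stage holds: the path runs in one stage.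

Then look again at N6, C8 and Cl7: 75% into the stretch of the path in which the bonds change, the electronic energy at B3LYP-D3(BJ)/ma-def2-SVP (with p functions on hydrogen) in a conductor-like polarizable continuum model of acetonitrile stands at 0.5 kcal/mol below the complex of the two partners; N6-C8 is 1.94 Å long (bond order 0.59), C8-Cl7 is 2.85 Å long (0.08). At 75% of that stretch the path is not yet at its end: the energy there lies 25.9 kcal/mol above the minimum at the product end of the path. The calculation closes with a reaction energy of -26.4 kcal/mol in electronic energy between the minima at the two ends of the path at B3LYP-D3(BJ)/ma-def2-SVP (with p functions on hydrogen) in a conductor-like polarizable continuum model of acetonitrile. On the same geometries the more reliable ωB97M-V/def2-TZVP gives this step a reaction energy of -19.0 kcal/mol.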